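On the page stands this step: `c1c(CNc2cc(ccc2)-c2c3c(ncc2C(=O)c2ccccc2)c(ccc3)C(F)(F)F)cc[c:1](c1)[C:5](F)F.O=C(OC)[CH:2]=[CH2:4]>>[CH:2](C(OC)=O)[CH2:4][C:5](F)(F)[c:1]1ccc(CNc2cccc(c2)-c2c3cccc(c3ncc2C(=O)c2ccccc2)C(F)(F)F)cc1`. The forecaster thought at once of the radical carbon C5 attacking C4, the unsubstituted end of the methyl acrylate. The drawing shows an addition of a carbon radical to an alkene with an acceptor group.

The forecaster reasoned that the ring next to C5 would spread the spin. That should stabilise the radical and give the step some barrier. The two fluorines were thought to pull charge through the sigma framework and to favour some pyramidalisation at C5. The forecaster concluded that this would make the radical more reactive than a plain benzyl radical. Their lone pairs should partly offset that pull, so the forecaster judged the radical ambiphilic and expected only modest polar help from the acrylate. The forecaster expected a clearly exothermic step, because a pi bond would be traded for a stronger sigma bond and the ester group should stabilise the new radical at C2. Such a step should have an early transition state, and the forecaster pictured the forming C5-C4 bond as long. With the partners counted as an associated pair, the entropy penalty should be smaller than for two separated molecules, but tightening that pair should cost some free energy on top of the electronic barrier.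

Barriers start from the two partners' complex, in gas-phase free energy (low modes after Grimme, at 298 K and 1 atm). The neural network potential OrbMol v2 provided both geometries and energies.

The bond being made is the one to read. The computed structure shows C5-C4 measuring 2.24 Å at the transition state. The forecast of 2.30 Å for C5-C4 was 0.06 Å too long. The finished bond has C5-C4 measuring 1.53 Å at the product end of the path.

Next comes the alkene of the acrylate. In the drawn product C4-C2 becomes single. For this bond the structures show a C4-C2 length of 1.32 Å at the path's reactant end, C4-C2 at 1.35 Å in the transition state and C4-C2 at 1.48 Å at the product end.

C1 is the ring carbon that carries C5, and the bond between them is drawn as a single bond on both sides. Its computed lengths are C1-C5 at 1.39 Å at the path's start, C1-C5 at 1.44 Å at the transition state and C1-C5 at 1.50 Å at the path's product end.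

Now the energies. This step has a reaction energy that comes to -20.8 kcal/mol between the two end minima. For the climb to the transition state, the calculation returns a barrier that comes to 7.0 kcal/mol. The blind forecast of 9.0 kcal/mol for the barrier was 2.0 kcal/mol too high. The barrier starts from one conformer and arrangement of the partners, and a lower one is not ruled out. The potential was built to copy ωB97M-V/def2-TZVPD.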